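`[CH:2](=[O:9])[CH2:12][CH2:10][OH:14]>>[O+:9]#[C-:2].[CH2:10]=[CH2:12].[OH2:14]` is the first reaction and `C=[C:8]([O:4][CH2:11]C)[NH:3]N>>C[CH2:11][NH:3]N.C=[C:8]=[O:4]` is the second reaction. I read both the way I read any scheme, following each atom from the left side to the right and noting where it ends.

What goes into the first reaction is `[CH:2](=[O:9])[CH2:12][CH2:10][OH:14]`, a chain of three carbons with an aldehyde at one end and a primary alcohol at the other. C2 is the aldehyde carbon; it carries the hydrogen H2 and the doubly bonded oxygen O9. Attached to C2 is the methylene C12, then comes the methylene C10, and C10 bears the hydroxyl oxygen O14. Three bonds break and one forms. C2-H2 breaks and O14-H2 forms: the aldehyde hydrogen ends on the hydroxyl oxygen. O14-C10 breaks, and the oxygen leaves with its two hydrogens as water, `[OH2:14]`. C12-C2 breaks, which detaches the aldehyde carbon from the chain. C10-C12 rises to a double bond, and the two methylenes leave as ethene, `[CH2:10]=[CH2:12]`. C2 and O9 have given up the hydrogen and the chain; they stay joined, their bond rising from double to triple, and leave as carbon monoxide, `[O+:9]#[C-:2]`. One molecule goes in and three come out. At the saddle point five of the six named atoms, H2, C2, C12, C10 and O14, form a ring; O9 stands outside it, attached to C2. What does it cost to take the chain apart like this?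

All barriers here stand at ωB97M-V/def2-TZVP on geometries from B3LYP-D3(BJ)/def2-SVP in the gas phase; each barrier is counted from the minimum at the reactant end of the path. Temperature 298.15 K; zero-point and thermal terms from a frequency calculation at B3LYP-D3(BJ)/def2-SVP. The first reaction's barrier in kcal/mol: electronic energy 73.7; with zero-point energy 68.8; enthalpy 68.8; free energy (harmonic, 1 atm) 69.0; free energy (low modes after Grimme, 1 M) 68.8.

What goes into the second reaction is `C=[C:8]([O:4][CH2:11]C)[NH:3]N`. C8 is the inner carbon of a terminal carbon-carbon double bond, and it carries two groups joined through heteroatoms. One is an ethoxy group, joined through O4, whose methylene is C11. The other is a hydrazine group, joined through N3; this nitrogen keeps one hydrogen and bears a terminal amino group. One bond forms and two break. C11-N3 forms and C11-O4 breaks: the ethyl group changes hands from oxygen to nitrogen. N3-C8 breaks, and the hydrazine part departs with its new ethyl group as ethylhydrazine, `C[CH2:11][NH:3]N`. C8-O4 rises to a double bond, and with the carbon-carbon double bond still in place at C8 what remains is ketene, `C=[C:8]=[O:4]`. One molecule goes in and two come out. At the saddle point the four reacting atoms C8, O4, C11 and N3 form a ring. Every hydrogen stays on the atom that held it at the start: two on the terminal methylene, five on the ethyl group, one on N3 and two on the amino nitrogen.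

The barrier of the second reaction, kind by kind, in kcal/mol: 70.7 (electronic energy), 67.8 (with zero-point energy), 68.0 (enthalpy), 67.3 (free energy, harmonic, 1 atm), 67.5 (free energy, low modes after Grimme, 1 M). Moving the standard state from 1 atm to 1 M leaves both free-energy barriers as they are: in each reaction one species goes in and one saddle point comes out. Apart from the standard state, the last step moves the first reaction's barrier by -0.2 and the second's by +0.2 kcal/mol: the low modes' treatment after Grimme.

Now the two drawings next to each other. Both reactions start from a single open-chain molecule and both end in fragments, three in the first reaction and two in the second. Both release a fragment in which a carbon is multiply bonded to oxygen: carbon monoxide in the one, ketene in the other. Both pass through a ring at the saddle point, of five atoms in the first reaction and of four atoms in the second. The elements differ: the hydroxy aldehyde is built of carbon, hydrogen and oxygen, while the ethoxy compound has two nitrogens as well. The starting groups differ too, an aldehyde and an alcohol on a saturated chain against an ethoxy group and a hydrazine group on one carbon of a double bond. And what travels across the ring differs: a single hydrogen atom in the first reaction, a whole ethyl group bound through its methylene carbon in the second. As for the travelling atoms and the fragments, one or more of the bonds that form or break in the first reaction end at a hydrogen atom, in the second reaction none does; both start from one molecule and end as more than one.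

Between the hydroxy aldehyde that splits three ways and the ethoxy compound that sheds ketene, in electronic energy the first reaction's barrier is the higher by 3.0 kcal/mol, in free energy (low modes after Grimme, 1 M) by 1.3 kcal/mol: the gap has shrunk by 1.7 kcal/mol. One reaction passes a hydrogen from carbon to oxygen, and the other passes an ethyl group from oxygen to nitrogen. Counted as the first reaction's barrier less the second's, the gap goes from +3.0 kcal/mol in electronic energy to +1.3 kcal/mol in free energy (low modes after Grimme, 1 M); of this change by -1.7 kcal/mol, zero-point energy gives -2.0, the step to enthalpy -0.2, the step to free energy +0.9 and the last step -0.4 kcal/mol. The largest of the four parts is that of zero-point energy; the parts of zero-point energy and of the step to free energy have opposite signs. For the hydrogen transfer and the ethyl transfer in turn, zero-point energy shifts the first reaction's barrier by -4.9 and the second reaction's by -2.9 kcal/mol; 2.0 kcal/mol lies between the two steps, and the lower one is the first reaction's. The hydroxy aldehyde as drawn has six bonds to hydrogen and the ethoxy compound ten; in the calculation the first reaction has six modes above 2,500 cm-1 in the reactant and five at the saddle point; the second has ten and ten; in both the first count equals the number of bonds to hydrogen atoms; the first reaction has one such mode fewer at its saddle point and one bond to hydrogen that breaks, C2-H2; the second reaction has none fewer and none that breaks. With the stretches of the bonds to hydrogen set apart from everything else, of the two zero-point steps the modes above 2,500 cm-1 give -3.3 in the first reaction and +0.1 kcal/mol in the second, 3.4 kcal/mol apart, the lower in the first reaction; all other modes together give -1.6 in the first and -3.0 kcal/mol in the second. In my pair, a hydrogen shift beside an ethyl shift, as in 82 of 100 pairs of this kind, the reaction with a hydrogen among the atoms whose bonds form or break has the lower zero-point step. The modes above 2,500 cm-1 are the stretches of the bonds to hydrogen; in the first reaction the hydrogen whose bond breaks has no such stretch at the saddle point, and that stretch's zero-point energy comes off the barrier.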